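On the drawing of the methoxy member, `C/[N+:4]([CH2-:3])=[CH:8]/C.CO[CH:6]=[CH2:7]>>CO[C@@H:6]1[CH2:3][N:4](C)[C@H:8](C)[CH2:7]1`, the groups around the reacting atoms are easy to pick out. The dipole `[CH2-:3]/[N+:4](C)=[CH:8]\C` has a bare methylene end at C3, a methyl group on N4 and a methyl group on C8. This partner stays the same in both members. On the alkene side, C7 is a bare methylene end and C6 carries the group that varies. In the methoxy member the alkene is `[CH2:7]=[CH:6]OC`, with oxygen sitting directly on C6. In the cyanomethyl member it is `[CH2:7]=[CH:6]CC#N`, with a saturated carbon standing between C6 and the cyano group. C3-C6 and C8-C7 both form in the same step, so the one change sits right on an atom that gains a bond. The product each time is a ring of five atoms with nitrogen in it, such as `CO[C@H]1C[C@@H](C)N(C)C1`.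

What would a chemist guess from these drawings alone? The forecaster reasoned that this dipole would carry a high-lying filled orbital and attack as a nucleophile. It reasoned that the oxygen lone pair would push electron density into the double bond and weaken the bond-forming interaction. The forecaster thought that the cyano group would still pull through the bonds and lower the empty orbital of the alkene somewhat. The forecaster expected the cyanomethyl member to have the lower barrier, and it guessed a size for the gap between the two.

Unless the sentence names something else, read every energy as electronic energy at ωB97M-V/def2-TZVP on geometries from B3LYP-D3(BJ)/def2-SVP in the gas phase and every barrier as measured from the separated molecules. Turning to the two barriers, the blind forecast that the cyanomethyl member would have the lower barrier holds: the barrier in electronic energy above the separated molecules at ωB97M-V/def2-TZVP//B3LYP-D3(BJ)/def2-SVP in the gas phase for the methoxy member, 4.7 kcal/mol, is higher than that for the cyanomethyl member, -0.7 kcal/mol. The blind forecast of 3.0 kcal/mol for the gap by which the cyanomethyl member would lie below the other, both barriers taken in electronic energy above the separated molecules at ωB97M-V/def2-TZVP//B3LYP-D3(BJ)/def2-SVP in the gas phase, came out 2.4 kcal/mol too small. Going from the methoxy member to the cyanomethyl member, the barrier in electronic energy above the separated molecules at ωB97M-V/def2-TZVP//B3LYP-D3(BJ)/def2-SVP in the gas phase of the cyanomethyl member lies 5.4 kcal/mol below that of the methoxy member.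

Next, the two transition states, one new bond at a time. The charges are IAO charges and the bond orders are of Wiberg's kind, in the IAO basis, at B3LYP-D3(BJ)/def2-SVP. The varied group stands on C6. The bond to look at now is C3-C6. C3-C6 at the transition state of the cyanomethyl member, 2.49 Å, is shorter than that bond at the transition state of the methoxy member, 2.53 Å. The other new bond is C8-C7, at the methylene end of the alkene. C8-C7 at the transition state of the cyanomethyl member, 2.49 Å, is longer than that bond at the transition state of the methoxy member, 2.36 Å. Inside the methoxy member, C8-C7 at the transition state of the methoxy member, 2.36 Å, is shorter than C3-C6, 2.53 Å. Inside the cyanomethyl member, C8-C7 at the transition state of the cyanomethyl member, 2.49 Å, and C3-C6, 2.49 Å, are about the same.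

Bond lengths are one measure, and progress along each bond is another. For the methoxy member, C8-C7 and C3-C6 are about equally far along at the transition state of the methoxy member. For the other member, C8-C7 and C3-C6 are about equally far along at the transition state of the cyanomethyl member. As for the position on the path, the transition state is early in both members.

Now the charges on the carbons of the two new bonds, beginning with the carbon that carries the varied group. The charge on C6 at the transition state of the cyanomethyl member, -0.16 e, is more negative than that at the transition state of the methoxy member, 0.02 e. Its alkene neighbour is C7, and the charge on C7 at the transition state of the cyanomethyl member, -0.33 e, is more positive than that at the transition state of the methoxy member, -0.36 e. On the dipole, the charge on C3 at the transition state of the cyanomethyl member, -0.32 e, is more positive than that at the transition state of the methoxy member, -0.35 e. At its other end, the charge on C8 at the transition state of the methoxy member, -0.09 e, and that at the transition state of the cyanomethyl member, -0.11 e, are about the same.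

As for where the step ends, the reaction energy in electronic energy between the separate, relaxed molecules of the two sides at ωB97M-V/def2-TZVP//B3LYP-D3(BJ)/def2-SVP in the gas phase for the methoxy member, -67.7 kcal/mol, is higher than that for the cyanomethyl member, -73.8 kcal/mol. Next comes a second reading of the barriers, where the barrier in electronic energy above the separated molecules at B3LYP-D3(BJ)/def2-SVP in the gas phase for the methoxy member, 1.4 kcal/mol, is higher than that for the cyanomethyl member, -4.3 kcal/mol.

How does the barrier go with the C8-C7 distance at the transition state in this pair?

In this pair the lower barrier in electronic energy above the separated molecules at ωB97M-V/def2-TZVP//B3LYP-D3(BJ)/def2-SVP in the gas phase goes with the longer C8-C7 distance at the transition state.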